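`O=[C:8]=[CH:9]Br.FC(F)[CH:7]=[O:2]`

You asked me this: what happens to the barrier of this ketene and aldehyde ring closure when the bromine on C9 is replaced by fluorine?

Let us begin with the drawings, before any energy. The two ketenes are `O=[C:8]=[CH:9]Br` and `O=[C:8]=[CH:9]F`, and each meets the same aldehyde, `[O:2]=[CH:7]C(F)F`. The halogen stands directly on C9, an atom that gains a bond. Its neighbour C8 is the central ketene carbon. The aldehyde carbon C7 carries the difluoromethyl group, and that group stays the same throughout. Two new bonds form, C9-C7 and C8-O2, while C9-C8 and C7-O2 each drop to a single bond. The bromo product, `O=C1O[C@@H](C(F)F)[C@H]1Br`, is a four-membered ring.

Now try reasoning from those structures alone, as a forecaster did. The forecaster pictured an attack of O2 on C8 with negative charge gathering on C9. It reasoned that bromine would spread that charge better than fluorine, and that bromine would give less of its lone pairs to the ketene. Such a ketene should stay the better electrophile toward O2. The forecaster expected a cost from the size of bromine beside the difluoromethyl group, but it judged that the electronic advantage would outweigh this cost. The forecaster concluded that the bromo member would have the lower barrier, and it guessed a figure for the gap.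

Energies are given in electronic energy at ωB97M-V/def2-TZVP//B3LYP-D3(BJ)/def2-SVP in the gas phase, unless something else is named, and a barrier is counted from the separated molecules. Turning to the two barriers, the blind forecast that the bromo member would have the lower barrier does not hold: the barrier in electronic energy above the separated molecules at ωB97M-V/def2-TZVP//B3LYP-D3(BJ)/def2-SVP in the gas phase for the bromo member, 18.5 kcal/mol, is higher than that for the fluoro member, 12.3 kcal/mol. The blind forecast of 2.0 kcal/mol for the gap by which the bromo member would lie below the other, both barriers taken in electronic energy above the separated molecules at ωB97M-V/def2-TZVP//B3LYP-D3(BJ)/def2-SVP in the gas phase, came out 8.2 kcal/mol too large.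

From one member to the other, the barrier in electronic energy above the separated molecules at ωB97M-V/def2-TZVP//B3LYP-D3(BJ)/def2-SVP in the gas phase of the bromo member lies 6.2 kcal/mol above that of the fluoro member. A second pair of barriers stands beside these: the barrier in electronic energy above the separated molecules at B3LYP-D3(BJ)/def2-SVP in the gas phase for the bromo member, 14.5 kcal/mol, is higher than that for the fluoro member, 8.2 kcal/mol.

Let us go on to the transition states themselves, and take them patiently, one feature at a time. The charges are IAO charges and the bond orders are of Wiberg's kind, in the IAO basis, at B3LYP-D3(BJ)/def2-SVP. On the position of the saddle point, the transition state is early in both members. The two members are about the same in the mean share of their change in bond order that the two forming bonds have made, the charge on C7 and the synchronicity, all at the transition state. Of the two forming bonds, at the transition state of the fluoro member, C8-O2 and C9-C7 are about equally far along.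

That leaves the charges on the other reacting atoms. Start with C9, the atom that carries the halogen: the charge on C9 at the transition state of the bromo member, -0.37 e, is more negative than that at the transition state of the fluoro member, -0.02 e. Its neighbour C8 comes next: the charge on C8 at the transition state of the fluoro member, 0.42 e, is more negative than that at the transition state of the bromo member, 0.47 e. Finally we reach O2, the atom that joins C8: the charge on O2 at the transition state of the fluoro member, -0.39 e, is more positive than that at the transition state of the bromo member, -0.42 e.

Now look at where the step ends, with the ring closed: the reaction energy in electronic energy between the separate, relaxed molecules of the two sides at ωB97M-V/def2-TZVP//B3LYP-D3(BJ)/def2-SVP in the gas phase for the bromo member, -38.8 kcal/mol, is higher than that for the fluoro member, -47.5 kcal/mol.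

Does the barrier go along with the charge on C8 in this pair?

In this pair the lower barrier in electronic energy above the separated molecules at ωB97M-V/def2-TZVP//B3LYP-D3(BJ)/def2-SVP in the gas phase goes with the less positive charge on C8 at the transition state.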